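Bonds to make and break, read straight off the drawing: `COC(=O)[C:4](/[CH:9]=[N:3]/c1ccco1)=[N+:2]=[N-:7]>>COC(=O)[c:4]1[cH:9][n:3](-c2ccco2)[n:7][n:2]1`. The step drawn here, read from left to right, is a ring closure of an alpha-diazoimine to a 1,2,3-triazole. One bond has to be made, N3-N7, and the list of bonds to break is empty. The rest is bookkeeping on atoms that stay connected: N3-C9 and C4-N2 drop to single bonds, and C9-C4 gains double-bond character. N2 and N7 stay bonded to each other on both sides of the arrow.

The reactant is one neutral molecule, and nothing enters or leaves, so the new bond has to join two atoms of the same chain. That chain runs N7, N2, C4, C9, N3: five atoms in a row, with the terminal diazo nitrogen N7 at one end and the imine nitrogen N3 at the other. As drawn, N7 carries the formal negative charge and N2 the formal positive charge. The diazo group is attached to C4 through N2. C4 also bears the methyl ester group, through the ester's carbonyl carbon, and is joined by a single bond to C9. C9 carries one hydrogen and is double-bonded to N3. N3 carries the furan ring, attached through the ring carbon next to the furan oxygen. The ester group and the furan ring are drawn the same on both sides.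

In the product, the new N3-N7 bond closes a triazole ring of five atoms, and the formal charges are gone. N3 now bears the furan ring and two ring neighbours, C9 and N7, while N7 sits between N3 and N2.

Barriers from the reactant at its lowest located minimum, in electronic energy, in the gas phase, on geometries optimised at B3LYP-D3(BJ)/def2-SVP. Between B3LYP-D3(BJ)/def2-SVP and B3LYP-D3(BJ)/def2-TZVP this step's barrier moves by +0.8 kcal/mol: from 9.6 kcal/mol to 10.4 kcal/mol. Over 64 steps of the class, computed alike, that change has a median of +1.0 kcal/mol; its middle eight tenths run from +0.4 kcal/mol to +1.3 kcal/mol: this step lies inside that span. For a next step of this class computed alike: add the class's median to the barrier at B3LYP-D3(BJ)/def2-SVP and allow for 0.6 kcal/mol: so near the sum came to the barrier at B3LYP-D3(BJ)/def2-TZVP in eight of ten or more of these steps. This step's own sum, 10.6 kcal/mol, misses its barrier at B3LYP-D3(BJ)/def2-TZVP by 0.2 kcal/mol: within the allowance.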